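The first reaction is drawn as `C[N:11]=[O:4].[H]/N=[C:5](\C)[O:6]C>>[H]/N=[C:5](\C)[O:4][N:11](C)[O:6]C`, and the second reaction as `[H]/N=[CH:7]/C.N[CH:3]=[O:8]>>[H]/N=[C:7](/C)[O:8][CH2:3]N`. How close together do the barriers lie, in electronic energy and in free energy, for the union of nitrosomethane with methyl acetimidate and for the union of ethanimine with formamide?

Two molecules stand on the left of the opening drawing. The one written `C[N:11]=[O:4]` is nitrosomethane: a methyl group sits on N11, and N11 carries a double bond to the terminal oxygen O4. The other, `[H]/N=[C:5](\C)[O:6]C`, is methyl acetimidate. Its carbon C5 bears a methyl group, a methoxy group attached through O6, and a double bond to a nitrogen that holds one hydrogen. Each partner has a double bond to nitrogen, with oxygen as the partner of that nitrogen in nitrosomethane and carbon in the imidate. The right side, `[H]/N=[C:5](\C)[O:4][N:11](C)[O:6]C`, is one molecule. C5 keeps its methyl group and its double bond to the nitrogen with the hydrogen, and those groups are the same at both ends of the arrow. The methoxy group has changed its host. C5-O6 breaks, O6-N11 forms, and the methoxy group ends on N11. C5-O4 forms, the oxygen of nitrosomethane now being the atom attached to C5. N11-O4 drops to a single bond. N11, which began with a methyl group and a double bond to oxygen, ends with three single bonds: to the methyl carbon, to O4 and to O6. Read atom by atom, C5 trades O6 for O4, and N11 trades one of its two bonds to O4 for a bond to O6. The tally is two bonds that form, one that breaks and one that drops in order. The new molecule holds a chain that neither partner had: C5, O4, N11 and O6 in a row, capped by the methyl group of the old methoxy group. At the saddle point these four reacting atoms form a ring of four atoms. In this drawing every hydrogen stays on the atom that bore it: three on each of the three methyl groups and one on the imine nitrogen.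

The second drawing also opens with two molecules. The one written `[H]/N=[CH:7]/C` is ethanimine, where C7 bears a methyl group, the hydrogen H7 and a double bond to a nitrogen with a hydrogen of its own. Beside it stands `N[CH:3]=[O:8]`, formamide: C3 carries an amino group, one hydrogen and a double bond to O8. The hydrogen already on C3 has no label, and it stays where it is. The right side, `[H]/N=[C:7](/C)[O:8][CH2:3]N`, is again one molecule. C7-H7 breaks and H7-C3 forms, which moves H7 from the imine carbon to the formamide carbon. C7-O8 forms, and C3-O8 drops to a single bond. C7 keeps its methyl group and its double bond to nitrogen, with O8 in the place that H7 held. C3 ends with four single bonds, to the amino nitrogen, to O8, to the former H7 and to the hydrogen it started with, and the carbonyl group of formamide is gone. What stands there now is a methylene group between O8 and the amino group. Two bonds form here as well, one breaks and one drops in order. At the saddle point the reacting atoms H7, C7, O8 and C3 form a ring of four atoms.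

Laid next to each other, the drawings share a plan. Each starts from a molecule with a methyl group on a carbon that is doubly bonded to a nitrogen bearing one hydrogen, and that double bond comes through intact. The partner on the other side brings a double bond to oxygen, and that double bond ends as a single bond. Each product has its former imine carbon attached to an oxygen that came from the partner. The differences are plain in the drawings too. What leaves the carbon is a methoxy group through its oxygen in the first reaction, and a lone hydrogen in the second reaction. What receives it is a nitrogen in the first reaction and a carbon in the second reaction. The double bond that opens joins nitrogen to oxygen in the first reaction and carbon to oxygen in the second reaction.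

Read against each other, in the second reaction a hydrogen is among the atoms whose bonds form or break, in the first reaction none is; both start from two molecules and end as one; the two are paired because their electronic barriers lie within 5.0 kcal/mol, their heavy atoms within three, they share no molecule and are not of one class.

The level is ωB97M-V/def2-TZVP on geometries from B3LYP-D3(BJ)/def2-SVP in the gas phase throughout; each barrier is counted from the separated molecules. Zero-point and thermal terms come from a frequency calculation at B3LYP-D3(BJ)/def2-SVP, at 298.15 K.

From electronic energy to free energy, the first reaction's barrier in kcal/mol reads 70.6 (electronic energy), 70.0 (zero-point energy added), 69.6 (enthalpy), 82.0 (free energy, harmonic, 1 atm), 80.5 (free energy, low modes after Grimme, 1 M).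

For the second reaction, in kcal/mol: 71.3 in electronic energy, 69.7 with zero-point energy, 68.9 as an enthalpy, 81.2 as a free energy (harmonic, 1 atm), 79.5 as a free energy (low modes after Grimme, 1 M).

Each drawing has two molecules on its left and one on its right. At 298.15 K a move of the standard state from 1 atm to 1 M takes 1.9 kcal/mol (RT ln 24.46) off both free-energy barriers: two molecules become one saddle point in each reaction. What is left of the last step once the standard state is set aside, about +0.4 in the first reaction and about +0.1 kcal/mol in the second, is the low modes' treatment after Grimme.

In electronic energy and in free energy (low modes after Grimme, 1 M) alike the two barriers lie within 1.0 kcal/mol of each other. Step by step, the first reaction's barrier less the second's changes by +1.0 with zero-point energy, by +0.4 on the way to enthalpy, by +0.1 on the way to free energy and by +0.2 kcal/mol in the last step: together +1.7 kcal/mol, from -0.7 kcal/mol in electronic energy to +1.0 kcal/mol in free energy (low modes after Grimme, 1 M); a plus raises the first reaction's barrier against the second's. No other step moves the gap as far as zero-point energy does; among pairs of this kind (a hydrogen at the changing bonds in one reaction alone; both from two molecules to one) drawn as this one is, computed alike, in which one step leads at all, it is that step in 57 of every 100. With zero-point energy the second reaction's barrier changes by -1.6 and the first reaction's by -0.6 kcal/mol: the lower step, by 1.0 kcal/mol, is the second reaction's.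

The bond C7-H7 sits on the imine carbon of ethanimine, next to the methyl group and the double bond to nitrogen. The first reaction has ten modes above 2,500 cm-1 in the two separate molecules and ten at the saddle point; the second has eight and seven; in both the first count equals the number of bonds to hydrogen atoms; in the second reaction one bond to hydrogen breaks, C7-H7, and one such mode is missing at the saddle point; in the first reaction none breaks and none is missing.

In the two reactions as drawn, with stretches of bonds to hydrogen on one side and everything else on the other, the first reaction's zero-point step has -0.1 from the modes above 2,500 cm-1 and -0.5 kcal/mol from all other modes together, the second's -3.9 and +2.3 kcal/mol: the part of the modes above 2,500 cm-1 is the lower in the second reaction, by 3.8 kcal/mol.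

For the two reactions drawn here, the zero-point step is the lower where a hydrogen is among the atoms whose bonds form or break, as in 67 of 100 pairs of this kind; here every pair of the kind is counted, whichever step leads, and only the two zero-point steps are compared. In the second reaction one stretch of a bond to hydrogen, a mode above 2,500 cm-1, is there in the two separate molecules and not at the saddle point: that of the bond that breaks; its zero-point energy comes off the barrier; the modes above 2,500 cm-1 put 3.8 kcal/mol between the two zero-point steps, and all other modes together take back 2.8 kcal/mol of it.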